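What happens when ketene meets methylketene in this step, and how high is its barrier?

Start with the groups on and next to the reacting atoms. The reaction as drawn is `O=[C:5]=[CH2:2].CC=[C:9]=[O:3]>>C/C=[C:9]1/[CH2:2][C:5](=O)[O:3]1`. In the parent ketene, `O=[C:5]=[CH2:2]`, C2 is a methylene end with two hydrogens. It is doubly bonded to C5, and C5 has its second double bond to an oxygen that carries no label. C5 bears neither a hydrogen nor an alkyl group. In methylketene, `CC=[C:9]=[O:3]`, C9 is the central carbon of the ketene unit. It is doubly bonded to O3 and also to an unlabelled carbon, which bears one hydrogen and a methyl group. That methyl group therefore stands next to C9, one carbon away, and it is the one difference between the two molecules. As drawn, from left to right, this step is a [2+2] cycloaddition of two ketenes to a 4-alkylidene beta-lactone (the diketene type).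

Now the bonds. Two bonds form: C2-C9 joins the methylene end of the parent ketene to the central carbon of methylketene, and C5-O3 joins the central carbon of the parent ketene to the oxygen of methylketene. C2-C5 drops to a single bond, and C9-O3 drops to a single bond. The product is `C/C=[C:9]1/[CH2:2][C:5](=O)[O:3]1`. New in it is a four-membered ring of C2, C5, O3 and C9, with C2 as a ring methylene. C5 now bears O3 as well as its carbonyl oxygen. C9 now bears O3 and C2, and its remaining double bond runs out of the ring to the carbon with the methyl group.

Counted from the separated molecules: electronic energies, gas phase, geometries from B3LYP-D3(BJ)/def2-SVP throughout. +1.7 kcal/mol: by so much this step's barrier moves from B3LYP-D3(BJ)/def2-SVP, 20.1 kcal/mol, to ωB97M-V/def2-TZVP, 21.8 kcal/mol. In its class, 266 steps computed alike, the same change comes to +2.4 kcal/mol in the median and to between +0.7 kcal/mol and +3.4 kcal/mol in eight of ten: this step lies inside that span. A next step of this class computed alike: its barrier at B3LYP-D3(BJ)/def2-SVP plus the class's median, give or take 1.7 kcal/mol, is what to expect at ωB97M-V/def2-TZVP: it held in eight of ten or more of these steps. Held against this step: the sum, 22.5 kcal/mol, lies 0.7 kcal/mol from the barrier at ωB97M-V/def2-TZVP, 21.8 kcal/mol: inside the allowance.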